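`C[C:7](C)(/[CH:3]=[CH:6]/c1c(F)c(F)c(F)c(F)c1F)[S:2][C:5]#[N:8]>>C[C:7](C)=[CH:3][C@@H:6](c1c(F)c(F)c(F)c(F)c1F)[N:8]=[C:5]=[S:2]`

`C[C:7](C)(/[CH:3]=[CH:6]/C1CCCC1)[S:2][C:5]#[N:8]>>C[C:7](C)=[CH:3][C@H:6](C1CCCC1)[N:8]=[C:5]=[S:2]`

One class holds both reactions shown: taken from left to right as drawn, either one is a [3,3]-sigmatropic rearrangement of an allylic cyanate or thiocyanate to an isocyanate or isothiocyanate.

The single change between the two structures is the group on C6: a pentafluorophenyl ring in the pentafluorophenyl member, a cyclopentyl ring in the cyclopentyl member. The first is a six-membered carbon ring with five fluorine atoms, bonded to C6 through its one carbon that bears no fluorine; the second is a saturated five-membered carbon ring, bonded to C6 through one ring carbon. On the left-hand side of each reaction stands an allylic thiocyanate: C7 carries two methyl groups and S2, S2 is bonded to C5, C5 is triple-bonded to N8, and C7 is bonded to C3, which shares a double bond with C6. On the right-hand side stands an allylic isothiocyanate, with N8 bonded to C6 and two double bonds along N8, C5 and S2. The bond changes are the same in both members. N8-C6 forms and S2-C7 breaks. C7-C3 rises to a double bond. C3-C6 drops to a single bond. N8-C5 is triple on the left-hand side and double on the right-hand side. C5-S2 rises to a double bond. The changed group sits on C6 on each side, an atom whose bonds change. On the left-hand side C6 is an alkene carbon; on the right-hand side it is a saturated carbon bearing the group, N8, C3 and one hydrogen.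

Lower means further towards the negative; at 1.0 kcal/mol or less apart, two reaction energies are too close to call; right-hand side less left-hand side, taken between the reactant and the product, each at its lowest located minimum: that is either member's reaction energy; reactants and products keep the structures optimised at B3LYP-D3(BJ)/def2-SVP, at whichever level their energy is computed; what is compared throughout is the electronic reaction energy in the gas phase.

The pentafluorophenyl member has a reaction energy of -7.3 kcal/mol at B3LYP-D3(BJ)/def2-SVP, the cyclopentyl member one of -12.4 kcal/mol: a difference of 5.1 kcal/mol, and the cyclopentyl member lies lower.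

At B3LYP-D3(BJ)/def2-TZVP the pentafluorophenyl member shows a reaction energy of -2.9 kcal/mol, the cyclopentyl member one of -8.2 kcal/mol; the cyclopentyl member's reaction energy is the lower of the two, by 5.3 kcal/mol.

The difference, the cyclopentyl member's reaction energy less the pentafluorophenyl member's, is what a formal exchange would cost or give: the cyclopentyl member's reaction forwards together with the pentafluorophenyl member's backwards.

As the level changes, the pentafluorophenyl member's reaction energy shifts by +4.4 kcal/mol, the cyclopentyl member's by +4.2 kcal/mol; with its sign, the difference is -5.1 kcal/mol before and -5.3 kcal/mol after the change, 0.2 kcal/mol apart.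

Within the class (212 counted pairs from 155 reactions), the median shift of a reaction energy is 2.3 kcal/mol in size, the median change of a difference 0.4 kcal/mol; eight in ten differences change by 0.8 kcal/mol or less; a lower member is named at B3LYP-D3(BJ)/def2-SVP in 153 pairs; at B3LYP-D3(BJ)/def2-TZVP that member stays lower in 146, gives way in none, and the call is too close in 7; this pair is one of the pairs counted for the class.

On a further pair from this class, take the difference as it stands at B3LYP-D3(BJ)/def2-SVP and use that value at B3LYP-D3(BJ)/def2-TZVP: eight pairs out of ten stay within 0.8 kcal/mol; in 146 of the 153 ranked pairs the lower member stays the same; for a single reaction energy the median shift is 2.3 kcal/mol: at least twice a difference's 0.4 kcal/mol; the counts compare one setting with the other and give no verdict on either level.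

The rule, applied to this pair, misses by 0.2 kcal/mol, within the 0.8 kcal/mol allowed; the ranking is the same both times: the cyclopentyl member lies lower at B3LYP-D3(BJ)/def2-SVP and at B3LYP-D3(BJ)/def2-TZVP.

How often such an estimate holds was counted on some computed cases of the class; for further cases it may hold less often.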